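What is the barrier of this step in two kinds of calculation, where does it stand in its class, and what allowance does that give for a next step of the class? Read off the drawing `C[N+:8](C)(C)[N-:5][C:2](=[O:4])[c:6]1ccccn1>>C[N:8](C)C.c1cc[c:6]([N:5]=[C:2]=[O:4])nc1`: N8 bears three methyl groups and a formal positive charge, and it is bonded to N5, which carries a formal negative charge. N5 is bonded to the carbonyl carbon C2, which bears O4 and the ring carbon C6. C6 belongs to a six-membered pyridine ring and stands next to the ring nitrogen. As drawn, from left to right, this step is a Curtius-type rearrangement of an N-acyl aminimide, the carbon group passing from the acyl carbon to nitrogen as the tertiary amine leaves. Three drawn bonds are at stake: C6-C2 breaks, C6-N5 forms and N5-N8 breaks. N8 leaves with its three methyl groups as neutral trimethylamine, `CN(C)C`. C2-N5 rises to a double bond. The new molecule, `[O:4]=[C:2]=[N:5][c:6]1ccccn1`, has N5 on the ring carbon C6 and an isocyanate group in which C2 is bonded to N5 and O4 and to nothing else, and neither product carries a formal charge. Geometries from B3LYP-D3(BJ)/def2-SVP; on them electronic energies in the gas phase, barriers from the reactant at its lowest located minimum. Between M06-2X/def2-TZVP and ωB97M-V/def2-TZVP this step's barrier moves by -0.8 kcal/mol: from 37.2 kcal/mol to 36.4 kcal/mol. In its class the 33 steps computed alike have a median move of -0.7 kcal/mol; the middle eight tenths reach from -0.8 kcal/mol to -0.3 kcal/mol: this step lies at the lower edge of that span. Take the barrier at M06-2X/def2-TZVP of a next step computed alike and add the median of its class; the barrier at ωB97M-V/def2-TZVP should lie within 0.4 kcal/mol of that: it held in eight of ten or more of these steps. With no median added, this step's two barriers, 37.2 kcal/mol and 36.4 kcal/mol, are 0.8 kcal/mol apart; after the median is added the sum, 36.5 kcal/mol, stands 0.1 kcal/mol away, within the allowance. The 33 steps counted include this step.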